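Two bonds have to be made in `[CH:7]#[N+:5][NH-:1].COC(=O)[C:8](C1CC1)=[O:4]>>COC(=O)[C@:8]1(C2CC2)[NH:1][N:5]=[CH:7][O:4]1`: C7-O4 and N1-C8. No bond has to be cut. O4-C8 drops to a single bond, and C7-N5, triple as drawn on the left, stands double on the right. C8 keeps its ester group and its cyclopropyl ring, and the five atoms N1, N5, C7, O4 and C8 make up a ring in the product.

As drawn, from left to right, this step is a 1,3-dipolar cycloaddition of a nitrile imine to a carbonyl group.

What shape does the saddle point between the two sides have? In the calculation the reacting atoms form a ring of five atoms there. The shape is s-trans: the non-reacting carbonyl group on C8 has its oxygen on the side of its bond to C8 away from the double bond O4-C8. The saddle point and the minima on both sides were optimised at B3LYP-D3(BJ)/def2-SVP, and every other level below is a single point on those geometries.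

How high is the barrier at the geometry's own level, and what is the reaction energy? The level is B3LYP-D3(BJ)/def2-SVP in the gas phase, the energies are given in electronic energy and a barrier is counted from the separated molecules, unless something else is named. The calculation gives a barrier of 2.3 kcal/mol in electronic energy above the separated molecules at B3LYP-D3(BJ)/def2-SVP in the gas phase. Beside it stands a reaction energy that comes to -50.2 kcal/mol in electronic energy between the separate, relaxed molecules of the two sides at B3LYP-D3(BJ)/def2-SVP in the gas phase.

What does B3LYP/6-31G(d) give on these geometries? On those geometries the computed value is a barrier of 8.6 kcal/mol in electronic energy above the separated molecules at B3LYP/6-31G(d)//B3LYP-D3(BJ)/def2-SVP in the gas phase. With it comes a reaction energy that comes to -45.2 kcal/mol in electronic energy between the separate, relaxed molecules of the two sides at B3LYP/6-31G(d)//B3LYP-D3(BJ)/def2-SVP in the gas phase. From B3LYP-D3(BJ)/def2-SVP to B3LYP/6-31G(d)//B3LYP-D3(BJ)/def2-SVP the barrier, counted from the separated molecules, rises by 6.3 kcal/mol; both barriers are in electronic energy in the gas phase.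

And with the same basis set under M06-2X/6-31G(d)? On the same geometries the calculation yields a barrier of 3.2 kcal/mol in electronic energy above the separated molecules at M06-2X/6-31G(d)//B3LYP-D3(BJ)/def2-SVP in the gas phase. Its partner is a reaction energy that comes to -60.6 kcal/mol in electronic energy between the separate, relaxed molecules of the two sides at M06-2X/6-31G(d)//B3LYP-D3(BJ)/def2-SVP in the gas phase. From B3LYP-D3(BJ)/def2-SVP to M06-2X/6-31G(d)//B3LYP-D3(BJ)/def2-SVP the barrier, counted from the separated molecules, moves by 0.9 kcal/mol: the two values count as about the same; both barriers are in electronic energy in the gas phase.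

Now the basis set changes: what does M06-2X/def2-TZVP give? The computed value is a barrier of 6.4 kcal/mol in electronic energy above the separated molecules at M06-2X/def2-TZVP//B3LYP-D3(BJ)/def2-SVP in the gas phase. Alongside stands a reaction energy that comes to -54.6 kcal/mol in electronic energy between the separate, relaxed molecules of the two sides at M06-2X/def2-TZVP//B3LYP-D3(BJ)/def2-SVP in the gas phase. From B3LYP-D3(BJ)/def2-SVP to M06-2X/def2-TZVP//B3LYP-D3(BJ)/def2-SVP the barrier, counted from the separated molecules, rises by 4.1 kcal/mol; both barriers are in electronic energy in the gas phase.

Two further levels share that basis set. What does PBE0-D3(BJ)/def2-TZVP give? On those geometries the calculation arrives at a barrier of 4.3 kcal/mol in electronic energy above the separated molecules at PBE0-D3(BJ)/def2-TZVP//B3LYP-D3(BJ)/def2-SVP in the gas phase. With it comes a reaction energy that comes to -54.7 kcal/mol in electronic energy between the separate, relaxed molecules of the two sides at PBE0-D3(BJ)/def2-TZVP//B3LYP-D3(BJ)/def2-SVP in the gas phase. From B3LYP-D3(BJ)/def2-SVP to PBE0-D3(BJ)/def2-TZVP//B3LYP-D3(BJ)/def2-SVP the barrier, counted from the separated molecules, rises by 2.0 kcal/mol; both barriers are in electronic energy in the gas phase.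

The remaining question concerns ωB97M-V/def2-TZVP. On the same geometries the result is a barrier of 4.6 kcal/mol in electronic energy above the separated molecules at ωB97M-V/def2-TZVP//B3LYP-D3(BJ)/def2-SVP in the gas phase. Beside it stands a reaction energy that comes to -57.0 kcal/mol in electronic energy between the separate, relaxed molecules of the two sides at ωB97M-V/def2-TZVP//B3LYP-D3(BJ)/def2-SVP in the gas phase. From B3LYP-D3(BJ)/def2-SVP to ωB97M-V/def2-TZVP//B3LYP-D3(BJ)/def2-SVP the barrier, counted from the separated molecules, rises by 2.3 kcal/mol; both barriers are in electronic energy in the gas phase.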